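`c1(cc(c(cc1)Cl)N[C:6](=O)[CH:3]1[CH2:8][CH2:4][N:2]([CH2:7][CH2:1]1)[C@H:5](C)C(=O)N[C@@H]1CCN(Cc2ccccc2)C1)O`

A methyl group and an amide carbonyl hang on C5. That amide nitrogen leads to a pyrrolidine ring, and a benzyl group sits on the pyrrolidine nitrogen. C6 is another amide carbonyl. Its nitrogen holds a benzene ring with a hydroxy group, and a chlorine sits beside the point of attachment. C5 is bonded to N2, and C6 is bonded to C3. Here is the molecule: `c1(cc(c(cc1)Cl)N[C:6](=O)[CH:3]1[CH2:8][CH2:4][N:2]([CH2:7][CH2:1]1)[C@H:5](C)C(=O)N[C@@H]1CCN(Cc2ccccc2)C1)O`. The ring runs N2-C4-C8-C3-C1-C7 and back to N2. N2 and C3 face each other across it, and each carries a large arm. C4, C8, C1 and C7 are plain methylene carbons. What happens here is a piperidine ring leaving its chair. I watch the ring and let both arms travel with it. The origin of both geometries and energies is a neural network potential named OrbMol v2. No bond forms or breaks along the way, and the start and end share one drawing.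

The drawing leaves several things open. How do C6 and C5 stand in the chair? What shape does the ring reach? Does N2 change its geometry on the way? How deep is the pucker at each point? How tall is the barrier, and how far above the start does the end lie?

I take the shapes in order. In the chair, C6 on C3 is equatorial and C5 on N2 is axial. From the chair the ring moves to a boat-like form. The angle sum at N2 moves from about 335° through 339° at the saddle point to about 335°. The ring's puckering amplitude reads 0.55 Å at the saddle point, against 0.56 Å in the chair and 0.73 Å in the boat-like form. The potential approximates ωB97M-V with def2-TZVPD.

Now I turn to the energies. The zero is the starting minimum, with gas-phase electronic energy. The path from the chair crosses a 9.8 kcal/mol barrier. The path began from a single starting conformer. The second minimum sits 6.4 kcal/mol above the first. I also write down 3.4 kcal/mol for the reverse step. The inverted chair lies beyond this step and was not computed. I keep one last caution in mind as I finish: a chair with an axial group need not be the lower of the ring's two chairs.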